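Look at the two molecules as drawn, `OC1[O:1][CH:2]1[OH:9]` and `C[CH:6]=[CH2:7]`. You see a three-membered ring holding O1 and C2, and C2 carries a hydroxyl group, O9 with H9 on it. The other ring carbon bears a hydroxyl group of its own. In the alkene, C6 carries a methyl group and C7 is the methylene end.

What has to happen to reach `C[CH:6]([O:1]C(O)[CH:2]=[O:9])[CH3:7]`? C2-O1 breaks, and the small ring opens. C6-O1 forms, which ties the ring oxygen to the substituted carbon of the alkene. O9-H9 breaks and C7-H9 forms, so the hydrogen passes to the methylene end. C2-O9 rises to a double bond, and C6-C7 drops to a single bond. Count the reacting atoms with me: O1, C2, O9, H9, C7, C6. At the saddle point they form a ring of six atoms.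

The saddle point and the minima on both sides were optimised at B3LYP-D3(BJ)/def2-SVP; the other levels are single points on those geometries. How high is the barrier, and how much does the number move when you change the level? A convention comes before any energy: energies are given in electronic energy at B3LYP-D3(BJ)/def2-SVP in the gas phase, unless something else is named, and a barrier is counted from the separated molecules.

Take the shifts ahead of the barriers. What does the dispersion term do? The calculation gives a plain answer: at B3LYP-D3(BJ)/def2-SVP, in electronic energy, the D3(BJ) dispersion term lowers the barrier, counted from the separated molecules, by 5.4 kcal/mol. And the change to the other named level? Here going from B3LYP-D3(BJ)/def2-SVP to M06-2X/def2-TZVP//B3LYP-D3(BJ)/def2-SVP, in electronic energy in the gas phase, raises the barrier, counted from the separated molecules, by 14.4 kcal/mol.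

Now you are ready for the barriers themselves: the calculation finds that, with the saddle point and the minima on both sides kept as optimised at B3LYP-D3(BJ)/def2-SVP, the barrier in electronic energy above the separated molecules in the gas phase comes to 28.7 kcal/mol at B3LYP-D3(BJ)/def2-SVP, 34.1 kcal/mol at B3LYP/def2-SVP and 43.1 kcal/mol at M06-2X/def2-TZVP.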